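`O=[c:9]1[o:1][n:6][c:8](-[c:4]2ccc(-c3ncco3)s2)[o:2]1`

We begin with what sits around the reacting atoms. C8 carries a thiophene ring through C4, and that ring bears an oxazole. C9 carries a carbonyl oxygen and is flanked by O1 and O2. N6 links O1 to C8, and C8 is joined to O2 as well. The reactant is drawn as a five-membered ring with the thiophene on it. We write the whole step on the board: `O=[c:9]1[o:1][n:6][c:8](-[c:4]2ccc(-c3ncco3)s2)[o:2]1>>O=[C:9]=[O:1].c1coc(-c2cc[c:4]([N:6]=[C:8]=[O:2])s2)n1`. The step drawn here, read from left to right, is a loss of carbon dioxide from a dioxazolone to an isocyanate (the Lossen type).

The labels tell us which bonds have to change. C4-N6 forms, and C4-C8, N6-O1 and C9-O2 break. So C4 ends up on N6, C8 keeps O2, and C9 leaves with O1 and its carbonyl oxygen as carbon dioxide.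

What would one expect from these drawings? The forecaster reasoned that N6-O1 should be the weakest link in the ring. It reasoned that the ring had to open first to give an electron-deficient nitrogen that pulls C4 across. The forecaster concluded that C9-O2 would change before C4-N6. C4-N6 was expected to form only after the transition state. The forecaster judged the transition state to be central. The forecaster pictured the migration as a distinct phase on the far side of the barrier, so the path should run in two stages through its single transition state. The forecaster argued that the thiophene ring should ease the barrier as a migrating group, and that the breaking of two sigma bonds should still cost energy.

Two conventions go on the board now. Energies are given in electronic energy at B3LYP-D3(BJ)/def2-SVP in the gas phase and a barrier is counted from the minimum at the reactant end of the path, unless something else is named. Charges are IAO charges and bond orders are Wiberg bond orders in the IAO basis.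

Take the atoms C4 and N6, with the ring bonds beside them: 2% into the stretch of the path in which the bonds change, the electronic energy at B3LYP-D3(BJ)/def2-SVP in the gas phase stands at 11.4 kcal/mol above the minimum at the reactant end of the path; C4-N6 is 2.37 Å long (bond order 0.02), C4-C8 is 1.48 Å long (1.03), N6-O1 is 1.47 Å long (0.94), C9-O2 is 1.52 Å long (0.83).

Where does the transition state lie? The transition state lies at 33% of the stretch of the path in which the bonds change.

How high is the climb? The calculation gives a 43.8 kcal/mol barrier in electronic energy above the minimum at the reactant end of the path at ωB97M-V/def2-TZVP//B3LYP-D3(BJ)/def2-SVP in the gas phase. The path itself has a 40.1 kcal/mol barrier in electronic energy above the minimum at the reactant end of the path at B3LYP-D3(BJ)/def2-SVP in the gas phase. The blind forecast of 30.0 kcal/mol for the barrier in electronic energy above the minimum at the reactant end of the path at B3LYP-D3(BJ)/def2-SVP in the gas phase turned out 10.1 kcal/mol too low.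

How far have the bonds come at that saddle point? The blind forecast that the transition state would be central holds: judged by how far the bond changes have come at the transition state, 44% on average (under 40% early, over 60% late), the transition state is central; the per cent of the stretch says where it lies on the way, which is another measure.

Do the bonds change together or one after the other? The blind forecast that C9-O2 would change before C4-N6 along the path holds: along the path C4-N6 lags behind C9-O2. On the ring side, C9-O2 reaches half of its change at 19% of the stretch of the path in which the bonds change, and N6-O1 reaches half of its change at 27% of that stretch. At C4, C4-N6 reaches half of its change at 57% of that stretch, and C4-C8 reaches half of its change at 65% of that stretch.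

On the shape of the path: the blind forecast that the path would run in two stages does not hold: the path runs in one stage.

We turn to C4-N6 and C4-C8 once more: 75% into the stretch of the path in which the bonds change, the electronic energy at B3LYP-D3(BJ)/def2-SVP in the gas phase stands at 7.4 kcal/mol above the minimum at the reactant end of the path; C4-N6 is 1.52 Å long (bond order 0.83), C4-C8 is 1.72 Å long (0.37), N6-O1 is 2.58 Å long (0.00), C9-O2 is 2.47 Å long (0.02). The path goes on beyond the point at 75% of that stretch: the energy there is still 51.7 kcal/mol above the minimum at the product end of the path. The step as a whole has a reaction energy that comes to -44.3 kcal/mol in electronic energy between the minima at the two ends of the path at B3LYP-D3(BJ)/def2-SVP in the gas phase.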